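In `Clc1cccc(/[CH:1]=[CH:6]/[CH2:7][N:9]=[N+:2]=[N-:4])c1>>Clc1cccc([C@H:1]([N:4]=[N+:2]=[N-:9])[CH:6]=[CH2:7])c1`, the bond to make is N4-C1 and the bond to break is N9-C7. The step drawn here, read from left to right, is a [3,3]-sigmatropic shift of an allylic azide (Winstein rearrangement). The starting azide is built on a three-carbon chain with an aryl ring at one end and the azide at the other. C1 bears one hydrogen and the aryl ring, a benzene ring with a chlorine atom meta to the chain. C1 is joined by a double bond to C6, which also bears one hydrogen, and this double bond is drawn trans. C6 is joined to C7, a methylene carbon, and C7 carries the azide through N9. The azide is a chain of three nitrogens: N9 on carbon, N2 in the middle with the formal plus charge, and N4 at the free end with the formal minus charge. The reacting atoms therefore form a connected run, C1, C6, C7, N9, N2, N4, and the new bond N4-C1 joins its two ends. The aryl ring and its chlorine atom keep all their bonds, and every carbon keeps its hydrogens. In the same step, C6-C1 drops to a single bond and C7-C6 rises to a double bond. The product has the azide on C1 through N4, with N9 now at the free end bearing the formal minus charge. C1 is now a stereocentre, drawn as one configuration, and C7 is the terminal methylene of a new vinyl group.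

Geometries from B3LYP-D3(BJ)/def2-SVP; on them electronic energies in the gas phase, barriers from the reactant at its lowest located minimum. This step's barrier reads 28.3 kcal/mol at B3LYP/def2-SVP and 25.5 kcal/mol at B3LYP-D3(BJ)/def2-SVP, a move by -2.8 kcal/mol. For that change the class's median is -2.7 kcal/mol over 54 steps computed alike; eight of ten lie between -3.1 kcal/mol and -2.2 kcal/mol; this step lies inside that span. What to allow for on a next step of this class computed alike: 0.5 kcal/mol around the barrier at B3LYP/def2-SVP with the class's median added, as in eight of ten or more of these steps. On this step itself 28.3 kcal/mol with the median added gives 25.6 kcal/mol, 0.1 kcal/mol from the 25.5 kcal/mol at B3LYP-D3(BJ)/def2-SVP: within that allowance; taken as it is, the barrier at B3LYP/def2-SVP misses that at B3LYP-D3(BJ)/def2-SVP by 2.8 kcal/mol; this step is itself among the 54 steps counted.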